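Which bonds between the labelled atoms have to be made and broken in `COC(=O)[C:5]1=[C:8](c2cc(F)cc(F)c2)[C@@H:6]2O[C@H:2]1[CH:7]=[CH:4]2>>COC(=O)[c:5]1[c:8](-c2cc(F)cc(F)c2)[cH:6]o[cH:2]1.[CH:4]#[CH:7]`?

The step drawn here, read from left to right, is a retro-Diels-Alder loss of an alkyne from a 7-oxanorbornadiene to a furan.

What is lost? C6-C4 breaks and C2-C7 breaks, and these are the only two bonds that go. No bond forms between atoms that stood apart in the reactant. Once both are gone, C4 and C7 leave the bicycle as the alkyne `C#C`, and the remaining atoms make up the furan `COC(=O)c1cocc1-c1cc(F)cc(F)c1`.

What becomes of the bonds that stay? Four of them change their order, and the drawn structures show each change. C7-C4 is a double bond in the reactant and rises to a triple bond in the departing alkyne. C6-C8 rises to a double bond. C5-C2 rises to a double bond. C8-C5, the double bond of the reactant's ester-bearing alkene unit, drops to a single bond. The two double bonds of the furan thus stand on either side of C8-C5, each ending at a carbon bonded to the ring oxygen.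

What does the reactant look like as drawn? Its carbon skeleton is a six-membered ring of C2, C5, C8, C6, C4 and C7, and the oxygen atom bridges C2 and C6. That bridge divides the bicycle into two five-membered rings that share the oxygen, C2 and C6. One holds C5 and C8, the other C7 and C4. The ring with C5 and C8 is the one that survives as the furan.

What do the reacting atoms carry? C5 bears the methyl ester group, and C8 bears a phenyl ring with two fluorine atoms. C2, C6, C7 and C4 each carry one hydrogen. The ester-bearing C5 is thus bonded to C2, an end of the breaking bond C2-C7, and the aryl-bearing C8 is bonded to C6, an end of the breaking bond C6-C4. C7 and C4 bear nothing beyond their hydrogens, in the reactant and in the alkyne alike.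

How far have C6-C4 and C2-C7 come at the saddle point of this step?

Energies are electronic, at B3LYP-D3(BJ)/def2-SVP in the gas phase, counted from the minimum at the reactant end of the path; how far a bond has come means the share made of its change in Wiberg bond order between the path's two ends. 38.7 kcal/mol up to the saddle point, +14.7 kcal/mol from end to end of the path. The saddle point in numbers: C6-C4 2.22 Å (bond order 0.36) and C2-C7 2.11 Å (bond order 0.40). At the saddle point the two breaking bonds have come 61% of their way on the mean; its class, 90 steps computed alike, has a median of 60%, with eight of ten from 59% to 62%: this step lies at the upper edge of that span. Up to a reaction energy of +11.2 kcal/mol, their median, these steps make up the less uphill half, with saddle points at a median of 60%; the other half at 61%: in this class the two halves do not part clearly; this step is of the more uphill half. Taken class by class, 87 classes computed alike: the classes' saddle points lie at a median of 27% in the third with the most downhill median reaction energies (-107.9 kcal/mol to -31.5 kcal/mol), 39% in the middle third, 51% in the third at the uphill end (-9.5 kcal/mol to +39.7 kcal/mol); this step's class, at +11.2 kcal/mol, belongs to the last third; for related steps textbooks know this direction, the more downhill the earlier the saddle point, as the Hammond postulate.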